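Which bonds are made and lost when this fluorinated ketene meets propanal?

Start with the groups on the reacting atoms in `O=[C:2]=[CH:8]F.CC[CH:3]=[O:6]>>CC[C@@H:3]1[C@H:8](F)[C:2](=O)[O:6]1`. C8 bears a fluorine and a hydrogen and is doubly bonded to C2, the central ketene carbon. C3 is the carbonyl carbon of the aldehyde, and it bears a hydrogen and an ethyl group and is doubly bonded to O6.

As drawn, from left to right, this step is a [2+2] cycloaddition of a ketene with a carbonyl compound to a beta-lactone.

On the left stand two separate molecules, the ketene `O=[C:2]=[CH:8]F` and the aldehyde `CC[CH:3]=[O:6]`. On the right stands one, the lactone `CC[C@H:3]1[O:6][C:2](=O)[C@H:8]1F`, built on a four-membered ring. Two bonds are new: C8-C3 forms, and C2-O6 forms. C8-C2 drops to a single bond, and C3-O6 drops to a single bond. No atom leaves its partner. In the product as drawn, C3 carries four different groups, and so does C8, and each of these two centres has a defined configuration.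

Only the level of the energy changes: the geometries are those of B3LYP-D3(BJ)/def2-SVP; electronic energies in the gas phase are used throughout; a reaction energy is the difference between the separate, relaxed molecules of the two sides.

At M06-2X/def2-TZVP this step's reaction energy is -44.0 kcal/mol; at ωB97M-V/def2-TZVP it is -45.0 kcal/mol; the shift is -1.0 kcal/mol.

Among the 383 steps counted for this class, the same change of level shifts the reaction energy by -1.7 kcal/mol in the median, by -2.2 kcal/mol to -1.2 kcal/mol in eight of ten; among those counted, this step lies over that span.

For a further step of this class, take 1.7 kcal/mol off the value at M06-2X/def2-TZVP, and the result estimates its reaction energy at ωB97M-V/def2-TZVP, with a margin of 0.5 kcal/mol, that span's farthest reach from its median; that margin is on the change of level alone.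

On this step: -44.0 kcal/mol less 1.7 kcal/mol gives -45.7 kcal/mol; the value computed at ωB97M-V/def2-TZVP is -45.0 kcal/mol; the difference, 0.7 kcal/mol, is outside the margin.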